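On seeing the two structures, the forecaster thought of the nitro group. The forecaster reasoned that this group would pull electron density out of the alkene and leave the unsubstituted end of the double bond as the carbon that the ring attacks most eagerly. The forecaster argued that the methyl group on one end of the diene should push density toward the other end. These two matched ends were expected to approach each other closely, while the two substituted carbons were expected to stay apart at a greater distance. The forecaster also reasoned that nitro-bearing alkenes should react readily with cyclic dienes and that the methyl group would help, with small penalties added on the exo path. The forecaster assumed that the forming bonds would be long and the two molecules only slightly distorted, so the transition state should be early.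

What has to be known before any of this can be checked? To begin with, who is who: partner A is `C[C:3]1=[CH:1][CH:9]=[CH:4]C1`, which bears C1, C3, C4 and C9, and partner B is `[CH2:8]=[CH:6][N+](=O)[O-]`, which bears C6 and C8. As drawn, C3 carries the methyl group and C6 carries the nitro group. C3-C6 forms and C4-C8 forms. C3-C1 drops to a single bond, C9-C4 drops to a single bond, C6-C8 drops to a single bond, and C1-C9 rises to a double bond. The reacting atoms form a ring of six atoms at the exo transition state.

How close are the unsubstituted ends at the saddle point? The optimised structure has C4-C8 at 2.01 Å at the transition state. The forecast of 2.12 Å for C4-C8 was 0.11 Å too long, which counts as a hit.

And the substituted pair, where methyl and nitro come to stand on neighbouring carbons? Here the calculation finds C3-C6 at 2.63 Å. For this bond, the forecast of 2.70 Å for C3-C6 was 0.07 Å too long, which counts as a hit. Which motion carries the system over the top? The saddle point has a single imaginary frequency of 448i cm-1, and within that mode C4-C8 makes up 88% of the stretching of the two forming bonds in the imaginary mode.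

A distance alone does not tell how much bond there is, so a measure of bonding has to be agreed upon: charges are IAO charges and bond orders are Wiberg bond orders in the IAO basis, at B3LYP-D3(BJ)/def2-SVP. By that measure the bond order of C4-C8 at the transition state, 0.50, is larger than that of C3-C6, 0.19. Does electron density move between the molecules? In the computed structure partner A has given up 0.25 e of charge at the transition state. The orbital energies belong beside that number: the gap from the HOMO of partner B to the LUMO of partner A at B3LYP-D3(BJ)/def2-SVP, 7.7 eV, is larger than the gap from the HOMO of partner A to the LUMO of partner B at B3LYP-D3(BJ)/def2-SVP, 3.0 eV.

What does it cost to bend each molecule into shape? An energy needs its convention: the level is ωB97M-V/def2-TZVP//B3LYP-D3(BJ)/def2-SVP in the gas phase and the energies are given in electronic energy, unless something else is named; a barrier is counted from the separated molecules. On the side of distortion, the electronic distortion energy of partner A at B3LYP-D3(BJ)/def2-SVP in the gas phase, 13.6 kcal/mol, is larger than that of partner B, 11.4 kcal/mol. Against this stands an electronic interaction energy of -23.8 kcal/mol between the two distorted partners at the transition state at B3LYP-D3(BJ)/def2-SVP in the gas phase.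

How high is the saddle point? At the level of the geometry the calculation yields a barrier in electronic energy above the separated molecules at B3LYP-D3(BJ)/def2-SVP in the gas phase that comes to 1.3 kcal/mol. The refined energy gives a barrier in electronic energy above the separated molecules at ωB97M-V/def2-TZVP//B3LYP-D3(BJ)/def2-SVP in the gas phase that comes to 9.7 kcal/mol. On the height, then: the blind forecast of 13.0 kcal/mol for the barrier in electronic energy above the separated molecules at ωB97M-V/def2-TZVP//B3LYP-D3(BJ)/def2-SVP in the gas phase was 3.3 kcal/mol too high. At the other end of the path lies a reaction energy in electronic energy between the separate, relaxed molecules of the two sides at ωB97M-V/def2-TZVP//B3LYP-D3(BJ)/def2-SVP in the gas phase that comes to -34.8 kcal/mol.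

One question remains: where along the way does the saddle point sit? In terms of bonding, the two forming bonds have made 35% of their change in bond order on average at the transition state. The blind forecast that the transition state would be early holds: the transition state is early.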